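The bonds that have to change are named by the labels in `CC(=O)c1ccc(-[c:1]2[n:9][n:5][n:2](C)[n:7]2)cc1>>CC(=O)c1ccc([C:1]#[N+:7][N-:2]C)cc1.[N:9]#[N:5]`: C1-N9 breaks, N2-N5 breaks, C1-N7 rises to a triple bond and N5-N9 rises to a triple bond. The step drawn here, read from left to right, is a loss of dinitrogen from a 2,5-disubstituted tetrazole to a nitrile imine.

What is the starting molecule? It holds a five-membered ring of one carbon and four nitrogens. Read round the ring, the atoms run C1, N9, N5, N2, N7 and back to C1. The ring carbon carries a benzene ring, and an acetyl group stands at the para position of that benzene ring.

Which groups sit on the reacting atoms? C1 bears the para-acetylphenyl group, and N2 bears a methyl group. N9, N5 and N7 bear no group at all. N2 stands between N5 and N7 in the ring, so the methyl group sits next to both of these nitrogens. C1 stands between N9 and N7, so the para-acetylphenyl group sits next to those two. The acetyl group stands on the far side of the benzene ring, and none of its bonds appears among those that change.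

What leaves? N9 and N5 are neighbours in the ring. The two breaking bonds lie on either side of this pair, C1-N9 at the one end and N2-N5 at the other. Once both are gone, the pair is free of the remaining ring atoms and stands as a molecule of dinitrogen, with N5-N9 as its triple bond.

What stays behind? The other three ring atoms remain in one open chain, and the ring is gone. The chain runs from the benzene ring through C1 and N7 to N2, and ends in the methyl group. As drawn, C1-N7 is a triple bond, N7 has a formal positive charge and N2 has a formal negative charge. C1 now holds only the benzene ring and N7, and N2 holds only N7 and the methyl group. One molecule has become two.

How far have C1-N9 and N2-N5 come at the saddle point, and where does this step stand among its like?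

How far a bond has come means the share that it has made of its change in Wiberg bond order between the path's two ends; energies are electronic, at B3LYP-D3(BJ)/def2-SVP, in the gas phase, counted from the minimum at the reactant end of the path. 43.9 kcal/mol up to the saddle point, +24.9 kcal/mol from end to end of the path. The saddle point in numbers: C1-N9 1.83 Å (bond order 0.50) and N2-N5 2.19 Å (bond order 0.31). 70%: so far, on the mean, the two breaking bonds have come at the saddle point; over 256 steps of the class, computed alike, the median is 68%, and the middle eight tenths run from 67% to 70%: this step lies at the upper edge of that span, within a point of its end. Of these steps the half with a reaction energy of +19.1 kcal/mol or under has its saddle points at a median of 68%, the other half at 68%: within a point of each other: in this class the two halves do not part; this step is of the more uphill half. Beside two other classes computed alike, from the most downhill on, each with its median reaction energy and the median of how far the bonds have come at its saddle points: a 1,5-electrocyclisation of a C-vinyl nitrile ylide, 66 steps: -42.9 kcal/mol, 25%; a 1,3-dipolar cycloaddition of a nitrile oxide to an alkene, 1,479 steps: -34.6 kcal/mol, 26%; this step's class, 256 steps: +19.1 kcal/mol, 68%. A next step of this step's class has 2 points to allow for around the class's median: eight of ten or more of its steps keep within that. At the more reliable ωB97M-V/def2-TZVP the median reaction energy for the 1,5-electrocyclisation of a C-vinyl nitrile ylide would be about -51 kcal/mol in place of -42.9 kcal/mol. At ωB97M-V/def2-TZVP the median reaction energy for the 1,3-dipolar cycloaddition of a nitrile oxide to an alkene would be about -45 kcal/mol in place of -34.6 kcal/mol.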